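`C[c:2]1[cH:7][cH:8]c(=O)o[cH:6]1.C1CC1[C:5]#[CH:9]>>C[C:2]1=[CH:7][C@@H:8]2C(=O)O[C@H:6]1[CH:9]=[C:5]2C1CC1`

`O=c1o[cH:6][c:2](C(F)(F)F)[cH:7][cH:8]1.C1CC1[C:5]#[CH:9]>>O=C1O[C@@H:6]2[C:2](C(F)(F)F)=[CH:7][C@H:8]1[C:5](C1CC1)=[CH:9]2`

Each of the two reactions drawn here, read from left to right, is a Diels-Alder reaction of a 2-pyrone with an alkyne.

In the methyl member and the trifluoromethyl member alike, the alkyne is the same molecule: a terminal alkyne whose internal carbon C5 carries a cyclopropyl ring and whose end carbon C9 carries a hydrogen. The other partner in each is a six-membered lactone ring, the pyrone, made up of the ring oxygen, the carbonyl carbon and the four carbons C8, C7, C2 and C6. C8 is bonded to the carbonyl carbon and C6 to the ring oxygen, and these two carbons are the ends of the diene that runs from C8 through C7 and C2 to C6. Two bonds form: C8-C5 and C6-C9. No bond breaks. C5-C9 goes from a triple to a double bond, C8-C7 and C2-C6 drop to single bonds, and C7-C2 rises to a double bond. The one group that is changed is the substituent on C2: a methyl group in the methyl member, a trifluoromethyl group in the trifluoromethyl member. C2 itself forms no new bond; it stands next to C6, which gains the bond to C9, and two bonds away from C8. Each product is a bicyclic lactone: a new six-membered carbon ring of C2, C7, C8, C5, C9 and C6 holds two double bonds, and a bridge of the ring oxygen and the carbonyl carbon spans C6 and C8. The substituent remains on C2 and the cyclopropyl ring on C5.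

Each structure is the one optimised in the gas phase, and the solvent model is laid on it by a single point; electronic energy and the level B3LYP-D3(BJ)/def2-SVP hold for every barrier here; the zero of both barriers is the separated molecules; gaps of 1.0 kcal/mol or less are left uncalled.

In the gas phase one finds a barrier of 17.8 kcal/mol for the methyl member and of 15.8 kcal/mol for the trifluoromethyl member; the gap is 2.0 kcal/mol, and the lower barrier is the trifluoromethyl member's.

The methyl member comes to a barrier of 19.0 kcal/mol in a conductor-like polarizable continuum model of acetonitrile, the trifluoromethyl member to one of 16.6 kcal/mol: the two lie 2.4 kcal/mol apart, and the trifluoromethyl member has the lower barrier.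

The change from the gas phase to the conductor-like model of acetonitrile moves the methyl member's barrier by +1.2 kcal/mol and the trifluoromethyl member's by +0.8 kcal/mol: the gap (the trifluoromethyl member's barrier less the methyl member's) goes from -2.0 kcal/mol to -2.4 kcal/mol and so moves by 0.4 kcal/mol.

Over 533 counted pairs, made of 315 reactions of this class, a single barrier moves by a median of 1.2 kcal/mol, the gap of a pair by a median of 0.5 kcal/mol, signs left aside; eight of ten gaps keep within 0.9 kcal/mol; 344 of the pairs have a gap that is called in the gas phase: in the conductor-like model of acetonitrile the order is kept in 308 of these, turned round in none and too close to call in 36; this pair is among those counted.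

If a further pair of this class is in question, the gap in the gas phase stands for the gap in the conductor-like model of acetonitrile, give or take 0.9 kcal/mol in eight cases of ten; against a gap's 0.5 kcal/mol, a barrier's own median move is 1.2 kcal/mol: twice as much or more; none of these numbers says how accurate the continuum model is.

This pair's own move of the gap, 0.4 kcal/mol, lies within the 0.9 kcal/mol of eight in ten; the order of the two holds, with the trifluoromethyl member the lower in the gas phase as in the conductor-like model of acetonitrile.

How often such an estimate holds was counted on some computed cases of the class; for further cases it may hold less often.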